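Student: Where does the transition state sit when peracetic acid puts its oxygen onto the fluorinated double bond of this quinone, and which bonds go at what point of the path?

Tutor: Let us read the structures before anything else. The ring compound is `O=C1C=CC(=O)[CH:6]=[C:5]1F`, a six-membered carbon ring with two carbonyl groups. The reacting double bond is C5-C6. C5 carries a fluorine and is joined to one carbonyl carbon, while C6 carries a hydrogen and is joined to the other carbonyl carbon. The oxidant is `C[C:3](=[O:7])[O:9][OH:10]`. Its outer oxygen O10 bears the hydrogen H10 and is tied through O9 to the carbon C3, which also holds the carbonyl oxygen O7 and a methyl group. The products are the epoxide `O=C1C=CC(=O)[C@H:6]2[C@:5]1(F)[O:10]2` and the acid `C[C:3]([OH:7])=[O:9]`. So C5-O10 forms, C6-O10 forms and H10-O7 forms, whereas O10-H10 breaks and O10-O9 breaks.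

What would one expect from the drawing alone? The forecaster reasoned that the two carbonyl groups and the fluorine pull electron density out of the double bond. It reasoned that an oxygen transfer of this kind wants the opposite, so the barrier should be raised above that of a plain alkene. The forecaster concluded that the transition state would be late. The forecaster pictured the cleavage between the two oxygens as the driver, and it thought the proton shift to O7 would only be its consequence. The forecaster inferred that the path would run in two stages, with oxygen transfer and oxygen-oxygen rupture in one and the proton shift in the other.

Now we walk along the path. Two conventions come in at this point: what follows is electronic energy at B3LYP-D3(BJ)/def2-SVP in the gas phase wherever nothing else is named, with each barrier counted from the complex of the two partners, and bond orders are Wiberg bond orders in the IAO basis. Look at the three atoms around O10 and at the distance from H10 to O7 on the way up: at 26% of the stretch of the path in which the bonds change the electronic energy at B3LYP-D3(BJ)/def2-SVP in the gas phase is 22.3 kcal/mol above the complex of the two partners, with C5-O10 at 2.08 Å (bond order 0.17), C6-O10 at 2.29 Å (0.14), H10-O7 at 1.56 Å (0.17), O10-H10 at 1.02 Å (0.69), O10-O9 at 1.66 Å (0.76).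

The next thing to ask is where the top of the hill lies. In the calculation, the transition state lies at 48% of the stretch of the path in which the bonds change. Its height comes out as a barrier in electronic energy above the complex of the two partners at B3LYP-D3(BJ)/def2-SVP in the gas phase that comes to 28.0 kcal/mol. Beside it stands a barrier in electronic energy above the complex of the two partners at ωB97M-V/def2-TZVP//B3LYP-D3(BJ)/def2-SVP in the gas phase that comes to 37.4 kcal/mol. On the height: the blind forecast of 26.0 kcal/mol for the barrier in electronic energy above the complex of the two partners at B3LYP-D3(BJ)/def2-SVP in the gas phase came out 2.0 kcal/mol too low, which counts as a hit. As for the position of the saddle point, the blind forecast that the transition state would be late does not hold: judged by how far the bond changes have come, the transition state is early.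

How do the oxygen-oxygen bond and the proton compare at the top? The bond orders say that at the transition state, O10-O9 is further along than H10-O7, and at the transition state, H10-O7 and O10-H10 are about equally far along. Regarding the sequence over the whole path, the blind forecast that O10-O9 would change before H10-O7 along the path holds: along the path H10-O7 lags behind O10-O9. The two bonds of the proton belong to one motion: along the path H10-O7 and O10-H10 change together. The blind forecast that the path would run in two stages does not hold: along the path the bonds change in one stage.

Finally, look at the product end, where the three-membered ring and the new acid group are to be checked: at 95% of the stretch of the path in which the bonds change the electronic energy at B3LYP-D3(BJ)/def2-SVP in the gas phase is 12.5 kcal/mol below the complex of the two partners, with C5-O10 at 1.46 Å (bond order 0.90), C6-O10 at 1.74 Å (0.74), H10-O7 at 0.99 Å (0.73), O10-H10 at 1.63 Å (0.13), O10-O9 at 2.22 Å (0.06).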